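What can be claimed before any calculation? Only what is drawn: `C/[C:2](C(=O)C(F)(F)F)=[S+:4]\[O-:6].C[C:9]#[C:5]CO>>C[C@@:2]1(C(=O)C(F)(F)F)[S:4][O:6][C:5](CO)=[C:9]1C`. C2 carries a methyl group and a carbonyl group that bears a trifluoromethyl group, and it is double-bonded to S4, which holds the positive charge; O6, on S4, holds the negative one. At the other end, C9 carries a methyl group, C5 carries a hydroxymethyl group, and C9-C5 is a triple bond. The step drawn here, read from left to right, is a 1,3-dipolar cycloaddition of a sulfine (a thiocarbonyl oxide) to an alkyne. This sulfine has two forms, and this step starts from the one with the larger group on carbon across from the oxygen; its barrier and reaction energy count from that form alone. To keep the two molecules apart: partner A is `C/[C:2](=[S+:4]\[O-:6])C(=O)C(F)(F)F`, which bears C2, S4 and O6, and partner B is `C[C:9]#[C:5]CO`, which bears C5 and C9.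

The product contains a ring of five atoms. Two bonds have to form, C2-C9 and O6-C5; C2-S4 drops to a single bond, and C9-C5 ends as a double bond. Does an intermediate stand between the two ends? The path runs in one stage. How close are the reacting atoms at the saddle point? The optimised structure has 2.08 Å for C2-C9 and 2.27 Å for O6-C5 at the transition state.

Distances alone do not measure progress, and progress needs a definition: by bond order is meant the Wiberg bond order in the IAO basis, by charge the IAO charge, at B3LYP-D3(BJ)/def2-SVP. Which of the two new bonds changes first? Along the path C2-C9 changes before O6-C5. How far has each one come? C2-C9 has covered 43% of the way to its product bond order at the transition state, and O6-C5 has covered 26% of the way to its product bond order. Where does this place the saddle point between the two ends? The saddle point is early, and the two forming bonds have made 34% of their change in bond order on average at the transition state.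

Which partner supplies electrons? Among the frontier orbitals, the gap from the HOMO of partner A to the LUMO of partner B at B3LYP-D3(BJ)/def2-SVP, 8.3 eV, is larger than the gap from the HOMO of partner B to the LUMO of partner A at B3LYP-D3(BJ)/def2-SVP, 3.1 eV. The charges at the saddle point speak to the same question: partner B has given up 0.14 e of charge at the transition state.

Now the energy. Unless something else is named, barriers are counted from the complex of the two partners and given in electronic energy, in the gas phase, at ωB97M-V/def2-TZVP//B3LYP-D3(BJ)/def2-SVP. How high is the climb? The calculation gives a 30.5 kcal/mol barrier above the complex of the two partners, in electronic energy at ωB97M-V/def2-TZVP//B3LYP-D3(BJ)/def2-SVP in the gas phase. What does bending each partner into shape cost, and what comes back from their contact? Here a second reckoning is needed: the 19.7 kcal/mol of electronic energy to distort partner A, the 14.4 kcal/mol of electronic energy to distort partner B and the electronic interaction energy of -24.3 kcal/mol between them add up to the barrier of 9.8 kcal/mol in electronic energy above the separated molecules at B3LYP-D3(BJ)/def2-SVP in the gas phase. Where does the step end? The computed path closes with a -41.5 kcal/mol reaction energy between the minima at the two ends of the path, in electronic energy at ωB97M-V/def2-TZVP//B3LYP-D3(BJ)/def2-SVP in the gas phase.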